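A: Look at the groups in `C[CH:4]([NH:2][O:1][C:5](=O)O)[CH3:8]>>C/[CH:4]=[NH+:2]/[O-:1].O=[C:5](O)[CH3:8]`. C4 carries two methyl groups, one of them C8, along with a hydrogen and N2. N2 carries a hydrogen and O1, and O1 is tied to C5, which also holds a carbonyl oxygen and a hydroxyl group.

B: And what has to change to reach the two products?

A: The methyl carbon C8 has to end up on C5. So C4-C8 breaks and C8-C5 forms as the new bond. C5-O1 breaks too, and C4-N2 rises to a double bond. That leaves `C/C=[NH+]/[O-]` and `CC(=O)O`.

B: Two bonds break and one forms. Where was the saddle point located?

A: The saddle point and the minima on both sides were optimised at B3LYP-D3(BJ)/def2-SVP, in the gas phase. Every other level is a single point on those geometries. At the saddle point the reacting atoms form a ring of five atoms: C4, N2, O1, C5 and C8.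

B: So how high is the saddle point above the reactant end? And how far does that number differ from level to level?

A: Start at the level of the geometry. What follows is electronic energy at B3LYP-D3(BJ)/def2-SVP in the gas phase wherever nothing else is named, with each barrier counted from the minimum at the reactant end of the path. For this methyl transfer, the calculation finds an 83.9 kcal/mol barrier in electronic energy above the minimum at the reactant end of the path at B3LYP-D3(BJ)/def2-SVP in the gas phase.

B: What do the single points give for the same step?

A: Taking the levels by name, the first single point gives an 84.9 kcal/mol barrier in electronic energy above the minimum at the reactant end of the path at B3LYP/def2-SVP//B3LYP-D3(BJ)/def2-SVP in the gas phase. The next one yields an 87.3 kcal/mol barrier in electronic energy above the minimum at the reactant end of the path at M06-2X/def2-TZVP//B3LYP-D3(BJ)/def2-SVP in the gas phase. The remaining one comes to an 87.2 kcal/mol barrier in electronic energy above the minimum at the reactant end of the path at ωB97M-V/def2-TZVP//B3LYP-D3(BJ)/def2-SVP in the gas phase.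

B: Now the other end of the path. What separates the two minima?

A: The geometry's own level has a reaction energy of 12.2 kcal/mol in electronic energy between the minima at the two ends of the path at B3LYP-D3(BJ)/def2-SVP in the gas phase. The single points, in the same order, give a reaction energy of 10.0 kcal/mol in electronic energy between the minima at the two ends of the path at B3LYP/def2-SVP//B3LYP-D3(BJ)/def2-SVP in the gas phase, then a reaction energy of 18.9 kcal/mol in electronic energy between the minima at the two ends of the path at M06-2X/def2-TZVP//B3LYP-D3(BJ)/def2-SVP in the gas phase. The series closes with a reaction energy of 17.8 kcal/mol in electronic energy between the minima at the two ends of the path at ωB97M-V/def2-TZVP//B3LYP-D3(BJ)/def2-SVP in the gas phase.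

B: Back to the barrier, then. Set each single point against the level of the geometry: which way does each shift go, and by how much?

A: For the first of the three, going from B3LYP-D3(BJ)/def2-SVP to B3LYP/def2-SVP//B3LYP-D3(BJ)/def2-SVP, in electronic energy in the gas phase, raises the barrier, counted from the minimum at the reactant end of the path, by 1.1 kcal/mol.

B: And the second?

A: Here, going from B3LYP-D3(BJ)/def2-SVP to M06-2X/def2-TZVP//B3LYP-D3(BJ)/def2-SVP, in electronic energy in the gas phase, raises the barrier, counted from the minimum at the reactant end of the path, by 3.5 kcal/mol.

B: The third?

A: For that one, going from B3LYP-D3(BJ)/def2-SVP to ωB97M-V/def2-TZVP//B3LYP-D3(BJ)/def2-SVP, in electronic energy in the gas phase, raises the barrier, counted from the minimum at the reactant end of the path, by 3.3 kcal/mol.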